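Question: how high is the barrier for the ring opening `[H]/[N:5]=[CH:1]/[C:9]1(O)C(=C)[C:6]1(C)[OH:7]>>C=C(/[C:9](O)=[CH:1]\[NH2:5])[C:6](C)=[O:7]`, and what does its transition state look like, compared with what the structures alone suggest?

The forecaster could see the two drawn structures, the list of bonds that change, and the level and medium of the calculation; it could see no energy, no length and no bond order. The reactant `[H]/[N:5]=[CH:1]/[C:9]1(O)C(=C)[C:6]1(C)[OH:7]` is a three-membered carbon ring with an exocyclic methylene group. One ring carbon, C6, bears a methyl group and the hydroxyl group O7-H7. Its neighbour C9 bears a second hydroxyl group and the imine carbon C1, which is doubly bonded to N5. The product is `C=C([C:6](C)=[O:7])/[C:9](O)=[CH:1]\[NH2:5]`. The bond N5-H7 forms, O7-H7 breaks, and the ring bond C9-C6 breaks. In the drawn structures C6-O7 rises to a double bond, C9-C1 rises to a double bond, and N5-C1 drops to a single bond. The atoms H7, O7, C6, C9, C1 and N5 close a ring of six at the transition state.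

The forecaster reasoned that electrons cycle around this loop of six while the hydrogen passes from oxygen to the imine nitrogen. It reasoned that the breaking bond belongs to a small ring and should therefore be weak from the start. The forecaster argued that the product should be well stabilized by conjugation of the new ketone and by the amino group pushing into the new double bond. The barrier was therefore expected to lie below that of an ordinary fragmentation with hydrogen transfer. The transition state was expected near the middle of the path, with the hydrogen roughly midway between O7 and N5. The ring bond was expected to be stretched but still partly intact, and the forecaster thought that it should stretch easily.

Now the geometry. At the start the calculation gives a C9-C6 distance of 1.60 Å at the reactant end of the path and an O7-H7 distance of 0.99 Å. The saddle point it locates has N5-H7 at 1.55 Å and O7-H7 at 1.04 Å and C9-C6 at 1.92 Å at the transition state, and it carries a single imaginary frequency of 352i cm-1. For the motion across the saddle point the calculation finds that of the stretching of the three forming and breaking bonds in the imaginary mode, C9-C6 makes up 48%, and that of the stretching of the three forming and breaking bonds in the imaginary mode, N5-H7 makes up 45%.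

How far have the bonds changed there? A convention comes in here: by bond order is meant the Wiberg bond order in the IAO basis, by charge the IAO charge, at B3LYP-D3(BJ)/def2-SVP. The calculation finds that C9-C6 stands at 39% of its change in bond order at the transition state, while N5-H7 stands at 18% of its change in bond order and O7-H7 stands at 19% of its change in bond order. According to the calculation, on average the three forming and breaking bonds stand at 25% of their change in bond order. As for the shape of the path, the path runs in one stage.

Then the energies, for which energies are given in electronic energy at M06-2X/def2-TZVP//B3LYP-D3(BJ)/def2-SVP in the gas phase, unless something else is named, and a barrier is counted from the minimum at the reactant end of the path. The calculation gives a barrier of 7.6 kcal/mol in electronic energy above the minimum at the reactant end of the path at M06-2X/def2-TZVP//B3LYP-D3(BJ)/def2-SVP in the gas phase. For the whole step it gives a reaction energy of -27.8 kcal/mol in electronic energy between the minima at the two ends of the path at M06-2X/def2-TZVP//B3LYP-D3(BJ)/def2-SVP in the gas phase.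

The verdicts follow item by item. On the barrier: the blind forecast of 23.0 kcal/mol for the barrier in electronic energy above the minimum at the reactant end of the path at M06-2X/def2-TZVP//B3LYP-D3(BJ)/def2-SVP in the gas phase came out 15.4 kcal/mol too high. On the place of the transition state along the path: the blind forecast that the transition state would be central does not hold: the transition state is early. On the hydrogen and its new partner: the blind forecast of 1.35 Å for N5-H7 at the transition state came out 0.20 Å too short. On the ring bond: the forecast of 2.05 Å for C9-C6 came out 0.13 Å too long, which counts as a hit.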